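The exam question asks us to follow the step `CO[C+]([CH:7]=[CH2:8])[C:9](C)=[CH2:1]>>COC1=[C:9](C)[CH2:1][CH2:8][CH+:7]1` along its path and to state where its transition state lies and how high it stands.

At the reactant end of the path the cation is an open chain of five carbons. The central carbon of this chain carries the methoxy group and the formal positive charge, and it is bonded to C7 and to C9. C7 bears one hydrogen and holds a double bond to the methylene end C8. C9 carries a methyl group and holds a double bond to the other methylene end, C1. C8 and C1 are the two termini of the chain, so a bond between them closes a ring.

The drawn product holds a five-membered ring. Around that ring stand the methoxy-bearing carbon, C9, C1, C8 and C7. C8 and C1 appear there as neighbouring methylene groups. The formal positive charge sits on C7, and the methoxy-bearing carbon is drawn with a double bond to C9. In the drawing C8-C1 forms, C8-C7 drops to a single bond and C9-C1 drops to a single bond.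

As drawn, from left to right, this step is a 4 pi electrocyclic ring closure of a pentadienyl cation.

Energies and bond orders enter from here on. The level is B3LYP-D3(BJ)/def2-SVP in the gas phase and the energies are given in electronic energy, unless something else is named; a barrier is counted from the minimum at the reactant end of the path. Bond orders are Wiberg bond orders in the IAO basis and charges are IAO charges. The bond to watch along the way is C8-C1, the one that closes the ring. How far apart do C8 and C1 stand at the opening point of the stretch? At 1% of the stretch of the path in which the bonds change the electronic energy at B3LYP-D3(BJ)/def2-SVP in the gas phase is 5.1 kcal/mol above the minimum at the reactant end of the path, with C8-C1 at 2.67 Å (bond order 0.09).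

The path has a single stage. Where does the transition state lie? The transition state lies at 48% of the stretch of the path in which the bonds change. How high does it stand? The climb to it comes out in the calculation as a 14.8 kcal/mol barrier in electronic energy above the minimum at the reactant end of the path at B3LYP-D3(BJ)/def2-SVP in the gas phase. Beside it stands a 15.2 kcal/mol barrier in electronic energy above the minimum at the reactant end of the path at ωB97M-V/def2-TZVP//B3LYP-D3(BJ)/def2-SVP in the gas phase. How far has the bond change come at that saddle point? Judged by how far the bond change has come at the transition state, 39% (under 40% early, over 60% late), the transition state is early; the per cent of the stretch says where it lies on the way, which is another measure. And where does C8-C1 reach half of its change? C8-C1 reaches half of its change at 56% of the stretch of the path in which the bonds change.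

The pair C8 and C1 comes up again: at 75% of the stretch of the path in which the bonds change the electronic energy at B3LYP-D3(BJ)/def2-SVP in the gas phase is 6.7 kcal/mol above the minimum at the reactant end of the path, with C8-C1 at 1.85 Å (bond order 0.76). At 75% of that stretch the path is not yet at its end: the energy there lies 19.6 kcal/mol above the minimum at the product end of the path. The step has a reaction energy of -12.9 kcal/mol in electronic energy between the minima at the two ends of the path at B3LYP-D3(BJ)/def2-SVP in the gas phase.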